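`FC(F)C[C:2](CC(F)F)=[O+:6][O-:9]`

The reacting carbon C2 bears two identical side chains, each a methylene group attached to a difluoromethyl group, in the step `FC(F)C[C:2](CC(F)F)=[O+:6][O-:9]>>FC(F)C[C:2]1(CC(F)F)[O:9][O:6]1`. The step drawn here, read from left to right, is a closure of a carbonyl oxide to a dioxirane. The left side is the carbonyl oxide `[O-:9][O+:6]=[C:2](CC(F)F)CC(F)F`. Its C2 has three neighbours, the two methylene carbons and O6, and carries no hydrogen. The link from C2 to O6 is drawn double. O6 bears a formal positive charge and is bonded to O9, a terminal oxygen with a formal negative charge. The right side is the dioxirane `FC(F)C[C:2]1(CC(F)F)[O:9][O:6]1`, which is drawn with no formal charges. Its ring has three members, one carbon and two oxygens. The new bond is C2-O9, and it closes that ring between the terminal oxygen and the carbon. C2-O6 drops to a single bond. No bond breaks in the drawing. C2 has four neighbours on the product side, the two methylene carbons, O6 and O9, and each oxygen is bonded only within the ring. The four fluorine atoms sit on the two terminal carbons of the side chains, none on a reacting atom. Both levels are run on one set of geometries, from B3LYP-D3(BJ)/def2-SVP; a reaction energy is the difference between the reactant and the product, each at its lowest located minimum; all energies are electronic energies in the gas phase. This step's reaction energy reads -25.4 kcal/mol at M06-2X/def2-TZVP and -24.2 kcal/mol at ωB97M-V/def2-TZVP: the reaction energy shifts by +1.2 kcal/mol. For this class (32 counted steps), the shift has a median of +1.3 kcal/mol, eight of ten from +1.0 kcal/mol to +1.4 kcal/mol; among those counted, this step lies inside that span. As to a further step of the class, the reaction energy at ωB97M-V/def2-TZVP is estimated as the one at M06-2X/def2-TZVP plus 1.3 kcal/mol, usually to within 0.3 kcal/mol, as far as that span reaches from the median; what the margin covers is the shift's spread among the counted steps, not the error of either level. On this step: -25.4 kcal/mol plus 1.3 kcal/mol gives -24.1 kcal/mol, against -24.2 kcal/mol at ωB97M-V/def2-TZVP, 0.1 kcal/mol away, inside the margin; taken over unchanged, the value at M06-2X/def2-TZVP would lie 1.2 kcal/mol from the one at ωB97M-V/def2-TZVP.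

How often such an estimate holds was counted on some computed cases of the class; for further cases it may hold less often.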